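`CC(C)/[CH:3]=[S+:8]/[O-:1].C[C:6](C(F)F)=[CH2:4]>>CC(C)[C@@H:3]1[S:8][O:1][C@:6](C)(C(F)F)[CH2:4]1`

`CC(C)/[CH:3]=[S+:8]/[O-:1].C[C:6](C1CC1)=[CH2:4]>>CC(C)[C@@H:3]1[S:8][O:1][C@:6](C)(C2CC2)[CH2:4]1`

One class holds both reactions shown: taken from left to right as drawn, either one is a 1,3-dipolar cycloaddition of a sulfine (a thiocarbonyl oxide) to an alkene.

The difluoromethyl member and the cyclopropyl member share one sulfine on the left-hand side: C3 carries an isopropyl group and a hydrogen and is double-bonded to S8, and S8, formally positive, is bonded to O1, formally negative. Beside it stands a second molecule in each case, an alkene whose terminal methylene carbon C4 is double-bonded to C6, with a methyl group on C6. The right-hand side of each member is a single molecule, a saturated five-membered ring that runs from C3 through S8, O1, C6 and C4 back to C3, with no formal charge on S8 or O1. This right-hand side has two bonds that the left-hand side has not: C3-C4 and O1-C6. The C3-S8 double bond drops to a single bond, and the C4-C6 double bond drops to a single bond. The one group that is changed is the difluoromethyl group of the one member and the cyclopropyl group of the other. On the left-hand side it sits on the alkene carbon C6; on the right-hand side it sits on the ring carbon C6, directly on an atom whose bonds change.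

The four numbers rest on the structures optimised at B3LYP-D3(BJ)/def2-SVP; reaction energies are ranked with their signs, the more negative being the lower, and not ranked at 1.0 kcal/mol or less apart; what is compared throughout is the electronic reaction energy in the gas phase; for both members the reaction energy is taken between the separate, relaxed molecules of the two sides, right-hand side less left-hand side. Taken at B3LYP-D3(BJ)/def2-SVP, the reaction energy is -47.5 kcal/mol in the difluoromethyl member's case and -47.6 kcal/mol in the cyclopropyl member's; the two differ by 0.1 kcal/mol: too close to call. At ωB97M-V/def2-TZVP, -37.5 kcal/mol is computed as the reaction energy of the difluoromethyl member, -39.0 kcal/mol as that of the cyclopropyl member: a difference of 1.5 kcal/mol, and the cyclopropyl member lies lower. The difference, the cyclopropyl member's reaction energy less the difluoromethyl member's, is itself a reaction energy: that of a formal exchange, the cyclopropyl member's reaction run forwards and the difluoromethyl member's run backwards. The difluoromethyl member's reaction energy shifts by +10.0 kcal/mol between B3LYP-D3(BJ)/def2-SVP and ωB97M-V/def2-TZVP; the cyclopropyl member's shifts by +8.6 kcal/mol; with its sign, the difference is -0.1 kcal/mol before and -1.5 kcal/mol after the change, 1.4 kcal/mol apart. In this class, where 480 pairs of 376 reactions are counted, the median shift of a reaction energy is 8.2 kcal/mol in size, the median change of a difference 0.8 kcal/mol; eight in ten differences change by 1.7 kcal/mol or less; a lower member is named at B3LYP-D3(BJ)/def2-SVP in 374 pairs; at ωB97M-V/def2-TZVP that member stays lower in 318, gives way in 3, and the call is too close in 53; this pair is one of the pairs counted for the class. Looking ahead to the next pair of this class, take the difference at ωB97M-V/def2-TZVP to be its value at B3LYP-D3(BJ)/def2-SVP: within 1.7 kcal/mol of that value eight times out of ten; in 318 of the 374 ranked pairs the lower member stays the same; a difference changes by 0.8 kcal/mol in the median, a reaction energy on its own shifts by 8.2 kcal/mol: at least twice as much; the 1.7 kcal/mol reflects how the differences scatter, not how accurate either level is. In this pair the difference changes by 1.4 kcal/mol, within the rule's 1.7 kcal/mol; the call is too close at B3LYP-D3(BJ)/def2-SVP; at ωB97M-V/def2-TZVP the lower reaction energy belongs to the cyclopropyl member.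

How often such an estimate holds was counted on some computed cases of the class; for further cases it may hold less often.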